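Study note, the step as drawn: `CCS[C@@H]1C[C@:7]2(C(=O)OC)[CH:2]=[CH:1][C@H:6]1[O:3][C:9]2=O>>CCS[C@@H]1C[C:7](C(=O)OC)=[CH:2][CH:1]=[CH:6]1.O=[C:9]=[O:3]`.

The forecaster's first thought was that the bridging lactone would leave as carbon dioxide while the rest of the skeleton would close up into a cyclohexadiene. As drawn, from left to right, this step is a retro-Diels-Alder loss of carbon dioxide from the bicyclic adduct of a 2-pyrone and an alkene.

Reading the reactant off the drawing: the six-membered carbocycle carries C7 and C6 as bridgeheads, C2 and C1 span them as a double bond, and a lactone bridge runs from C7 through C9 to O3 and back to C6. C7 also bears the ester group, and the ethylthio group stands on the ring carbon next to C6. As drawn, C7-C9 and C6-O3 break. C7-C2, C1-C6 and O3-C9 rise to double bonds, and C2-C1 drops to a single bond.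

The forecaster reasoned that the ester group on C7 would stabilise the electron density building up there as C7-C9 stretched. The forecaster thought that C6-O3 would be the weaker and more polar bond and would lengthen readily because oxygen should tolerate the departing charge. It reasoned that C6 should spread any positive character over an allylic system next to the double bond. From these points the forecaster expected both bonds to be stretched to roughly comparable extents at the transition state. The forecaster argued that the conjugating ester and the gain of a conjugated diene would keep the barrier from climbing any further. The forecaster concluded that the transition state would be central, with both bonds partly broken and the diene partly formed.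

Now the calculation. The saddle point on this path has a single imaginary frequency of 511i cm-1. The path has a single stage. The saddle point is s-cis, with the oxygen of the non-reacting carbonyl group on C7 on the same side of its bond to C7 as the forming double bond C7-C2.

Take the bond from C7 to the lactone carbonyl, where the optimised structures show C7-C9 measuring 1.54 Å at the reactant end of the path and C7-C9 measuring 1.81 Å at the transition state. The forecast of 2.12 Å for C7-C9 is 0.31 Å longer than the calculated value. The carbon-oxygen bond is next, with C6-O3 measuring 1.46 Å at the reactant end of the path and C6-O3 measuring 2.13 Å at the transition state. The forecast of 2.05 Å for C6-O3 is 0.08 Å shorter than the calculated value and counts as a hit.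

How far has each bond travelled? For this question, the bond orders are of Wiberg's kind, in the IAO basis and the charges are IAO charges, at B3LYP-D3(BJ)/def2-SVP. The bond order of C7-C9 at the transition state, 0.57, is larger than that of C6-O3, 0.28. C7-C9 has made 37% of its change in bond order at the transition state, and C6-O3 has made 68% of its change in bond order. The two breaking bonds have made 52% of their change in bond order on average. The pair shows a synchronicity of 0.70 at the transition state. The blind forecast that the transition state would be central holds: this is a central transition state. Of the two bonds, C6-O3 is further along than C7-C9 at the transition state. The two bonds are stretched more unequally than the forecaster expected. Turning to the motion at the saddle point, C7-C9 makes up 64% of the stretching of the two breaking bonds in the imaginary mode, and C6-O3 makes up 36% of the stretching of the two breaking bonds in the imaginary mode. The other bonds of the rearranging skeleton stand at a C7-C2 bond order of 1.21 at the transition state, a C1-C6 bond order of 1.36 and a C2-C1 bond order of 1.50. The leaving carbon dioxide has an O3-C9 bond order of 1.50.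

Now the energy of the step. Barriers are counted from the minimum at the reactant end of the path; unless something else is named they are given in electronic energy, in the gas phase, at B3LYP-D3(BJ)/def2-TZVP//B3LYP-D3(BJ)/def2-SVP. The step as a whole carries a -23.0 kcal/mol reaction energy in electronic energy between the minima at the two ends of the path at B3LYP-D3(BJ)/def2-TZVP//B3LYP-D3(BJ)/def2-SVP in the gas phase. Continuum media are the next thing to ask about. Going from the gas phase to a conductor-like polarizable continuum model of acetonitrile at B3LYP-D3(BJ)/def2-SVP, in electronic energy, lowers the barrier, counted from the reactant at its lowest located minimum, by 1.9 kcal/mol. Going from the gas phase to a conductor-like polarizable continuum model of toluene at B3LYP-D3(BJ)/def2-SVP, in electronic energy, moves the barrier, counted from the reactant at its lowest located minimum, by 1.0 kcal/mol, which counts as about the same. Across the methods at hand, with the saddle point and the minima on both sides kept as optimised at B3LYP-D3(BJ)/def2-SVP, the barrier in electronic energy above the minimum at the reactant end of the path in the gas phase comes to 25.7 kcal/mol at B3LYP-D3(BJ)/def2-SVP, 34.9 kcal/mol at M06-2X/6-31G(d), 33.1 kcal/mol at M06-2X/def2-TZVP, 33.2 kcal/mol at ωB97X-D/def2-SVP and 23.5 kcal/mol at B3LYP-D3(BJ)/def2-TZVP. The blind forecast of 32.0 kcal/mol for the barrier in electronic energy above the minimum at the reactant end of the path at B3LYP-D3(BJ)/def2-TZVP//B3LYP-D3(BJ)/def2-SVP in the gas phase lies 8.5 kcal/mol over the calculated value. With the geometries unchanged, a better level, ωB97M-V/def2-TZVP, gives this step a barrier of 32.8 kcal/mol and a reaction energy of -13.2 kcal/mol.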